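In `N#C[C:8](=[CH2:9])[CH-:1][N+:2]#[C:7]c1ccc(Cl)cc1>>N#C[C:8]1=[CH:1][N:2]=[C:7](c2ccc(Cl)cc2)[CH2:9]1`, a para-chlorophenyl group sits on C7 and a cyano group on C8, while C9 is a terminal methylene carbon and C1 bears one hydrogen. The step drawn here, read from left to right, is a 1,5-electrocyclisation of a C-vinyl nitrile ylide. The reactant is an open chain whose five reacting atoms run C9, C8, C1, N2, C7: C9 is doubly bonded to C8, C8 singly to C1, and N2 triply to C7. C1 carries the formal negative charge and N2 the formal positive one, and these two atoms are directly bonded. The ends of the chain, C9 and C7, have no bond between them. The product is a neutral five-membered ring of four carbons and one nitrogen, N2. C7-C9 forms and closes this ring, and no bond breaks as drawn. C8-C9 drops to a single bond, and C9 is now a ring methylene carbon between C7 and C8. C1-C8 rises to a double bond. C7-N2, triple in the reactant, is drawn double in the product. In the ring, the cyano group stands on a carbon of the carbon-carbon double bond, and the chlorophenyl group on the carbon of the carbon-nitrogen double bond. The comparison is of electronic energies in the gas phase; a reaction energy is the difference between the reactant and the product, each at its lowest located minimum; the two levels differ in how the energy is computed, not in the structures: the geometries are those of B3LYP-D3(BJ)/def2-SVP. This step's reaction energy reads -45.8 kcal/mol at B3LYP-D3(BJ)/def2-SVP and -53.6 kcal/mol at ωB97M-V/def2-TZVP; the shift is -7.8 kcal/mol. For this class (145 counted steps), the median shift is -8.9 kcal/mol and eight of ten fall between -9.8 kcal/mol and -7.4 kcal/mol; among those counted, this step lies inside that span. On a further step of the class, the reaction energy at ωB97M-V/def2-TZVP is estimated as the one at B3LYP-D3(BJ)/def2-SVP less 8.9 kcal/mol, with a margin of 1.5 kcal/mol, that span's farthest reach from its median; what the margin covers is the shift's spread among the counted steps, not the error of either level. This step by the rule: -45.8 kcal/mol less 8.9 kcal/mol comes to -54.7 kcal/mol, where ωB97M-V/def2-TZVP gives -53.6 kcal/mol; the difference, 1.1 kcal/mol, is inside the margin; if the 8.9 kcal/mol is left out, the gap comes to 7.8 kcal/mol.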